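`N#Cc1cccc([C@H:2]2[CH2:4][C@@H:10]3[CH:6]=[CH:1][C@H:9]2[CH:7]=[CH:11]3)c1>>N#Cc1cccc([CH:2]=[CH2:4])c1.[cH:10]1[cH:6][cH:1][cH:9][cH:7][cH:11]1`

`N#CC[C@@H:2]1[CH2:4][C@H:10]2[CH:6]=[CH:1][C@@H:9]1[CH:7]=[CH:11]2>>N#CC[CH:2]=[CH2:4].[cH:10]1[cH:6][cH:1][cH:9][cH:7][cH:11]1`

Taken from left to right as drawn, each of the two reactions is a retro-Diels-Alder loss of an alkene from a bicyclooctadiene to an arene.

Both reactions share one bicyclic skeleton and one set of atom labels. On the left-hand side of the 3-cyanophenyl member and of the cyanomethyl member stands one molecule, in which the bridgehead carbons C10 and C9 are joined by three bridges: the double bond C6-C1, the double bond C7-C11, and the saturated bridge of C4 and C2. On the right-hand side of each stand two molecules, benzene and an alkene. Two bonds break, C10-C4 and C9-C2. C2-C4, a single bond on the left-hand side, rises to a double bond and is the alkene of the right-hand side. The atoms C10, C6, C1, C9, C7 and C11 make up the benzene ring: C10-C6, C10-C11, C1-C9 and C9-C7, single bonds on the left-hand side, gain double-bond character, and C6-C1 and C7-C11 become ring bonds of the arene.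

The one group that is changed stands on C2, an atom whose bonds change, on both sides of the reaction. In the 3-cyanophenyl member, C2 carries a benzene ring through one ring carbon, with the cyano group meta to that carbon. In the cyanomethyl member, C2 carries a methylene carbon that bears the cyano group. On the left-hand side, C2 is a ring carbon next to C9 and C4; on the right-hand side, it is the substituted alkene carbon, and C4 is the methylene end. The benzene of the right-hand side carries no group.

The four numbers rest on the structures optimised at B3LYP-D3(BJ)/def2-SVP; the four reaction energies are electronic energies, computed for the gas phase; one definition serves both members: right-hand side less left-hand side, taken between the separate, relaxed molecules of the two sides; which member has the lower, that is the more negative, reaction energy is said only for differences above 1.0 kcal/mol.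

For the reaction energy at M06-2X/def2-TZVP the calculation returns -6.4 kcal/mol for the 3-cyanophenyl member and -2.8 kcal/mol for the cyanomethyl member; the difference comes to 3.6 kcal/mol, and the lower value belongs to the 3-cyanophenyl member.

At ωB97M-V/def2-TZVP the 3-cyanophenyl member shows a reaction energy of -2.4 kcal/mol, the cyanomethyl member one of 0.6 kcal/mol; the 3-cyanophenyl member's reaction energy is the lower of the two, by 3.0 kcal/mol.

The difference, the cyanomethyl member's reaction energy less the 3-cyanophenyl member's, is what a formal exchange would cost or give: the cyanomethyl member's reaction forwards together with the 3-cyanophenyl member's backwards.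

As the level changes, the 3-cyanophenyl member's reaction energy shifts by +4.0 kcal/mol, the cyanomethyl member's by +3.4 kcal/mol; the difference between the two changes by 0.6 kcal/mol, from +3.6 kcal/mol to +3.0 kcal/mol.

Within the class (130 counted pairs from 110 reactions), a reaction energy shifts by 3.3 kcal/mol in the median, a difference by 0.1 kcal/mol (sizes only); eight in ten differences change by 0.5 kcal/mol at most; 66 pairs can be ranked at M06-2X/def2-TZVP, and at ωB97M-V/def2-TZVP the ranking is unchanged in 62, reversed in none and lost, as too close, in 4; this pair was itself counted for the class.

If a further pair from the class is to be judged, no correction is applied: the difference at M06-2X/def2-TZVP is taken over at ωB97M-V/def2-TZVP, and eight times out of ten that misses by 0.5 kcal/mol or less; the lower member stays the lower in 62 of 66 pairs that can be ranked; for a single reaction energy the median shift is 3.3 kcal/mol: at least twice a difference's 0.1 kcal/mol; the 0.5 kcal/mol reflects how the differences scatter, not how accurate either level is.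

Carried over unchanged, this pair's difference would be off by 0.6 kcal/mol, outside the 0.5 kcal/mol allowed; the ranking is the same both times: the 3-cyanophenyl member lies lower at M06-2X/def2-TZVP and at ωB97M-V/def2-TZVP.

How often such an estimate holds was counted on some computed cases of the class; for further cases it may hold less often.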